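The first thought on seeing the structures would be of one ring carbon and a small radical. The reaction as drawn is `c1c(N[c:1]2[cH:2][c:3](nc(Nc3cc(c(F)cc3)Cl)n2)N2CCN(CC2)C)n[nH]c1C.[CH3:9]>>c1c(c(cc(c1)NC1=N[C:3]([C@@H:2]([CH3:9])[C:1](Nc2n[nH]c(C)c2)=N1)N1CCN(C)CC1)Cl)F`.

The step is an attack of a small carbon radical at a ring carbon of a six-membered aromatic ring.

Which bonds change between the two sides? In the substrate C2 bears a hydrogen and lies between C1 and C3. C1 carries the nitrogen of the amino link to the five-membered ring, and C3 carries a nitrogen of the piperazine ring. In the product C2 bears both the hydrogen and the new methyl group. The new bond is C2-C9. C1-C2 and C2-C3 each drop to a single bond, and the unpaired electron is drawn on C3.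

How high should the barrier be? The forecaster reasoned that the two amino substituents would push electron density onto C2. It judged that this would not especially help a nearly neutral methyl radical. It expected the ring nitrogens to act as an electron-accepting counterpart and the net polar effect to be small. The forecaster thought that C2 would be open to attack, with a large orbital coefficient in the highest occupied orbital. It reasoned that the electronic barrier would lie close to that for methyl addition to benzene and perhaps slightly lower. The forecaster argued that joining two species into one would add a free-energy cost through lost translational and rotational entropy.

And the new bond? The forecaster expected an early transition state for an exothermic addition. It expected C2-C9 to be well stretched there.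

Now the calculation. Numbers mean gas-phase free energy (low modes treated after Grimme, at 298 K and 1 atm), counted from the isolated molecules. A neural network potential named OrbMol v2 yielded both geometries and energies.

For the climb to the transition state, the calculation finds a barrier of 18.4 kcal/mol. The blind forecast of 17.5 kcal/mol for the barrier came out 0.9 kcal/mol too low. A single starting conformer underlies the barrier.

The balance of the whole step comes to a reaction energy of -2.1 kcal/mol, between the separate, relaxed molecules of both sides.

The ring bonds at C2 come next. The reactant shows C1-C2 measuring 1.39 Å in the path's first minimum and C2-C3 measuring 1.40 Å at the reactant end. The transition state has a C1-C2 separation of 1.42 Å at the transition state and C2-C3 measuring 1.43 Å at the saddle. The product has C1-C2 measuring 1.50 Å at the path's product end and C2-C3 measuring 1.51 Å at the product end.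

For the new bond, the product shows C2-C9 of length 1.54 Å at the path's product end. The computed saddle point shows C2-C9 measuring 2.13 Å in the transition state. The guess of 2.30 Å for C2-C9 came out 0.17 Å too long. The potential mimics ωB97M-V in def2-TZVPD. The energy of the separated reactants was raised by four tenths of a kcal/mol, a correction fitted to DFT on related steps.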